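I read the groups first. In `CC(=O)[CH:3]=[N+:9]=[N-:5]` C3 bears an acetyl group and one hydrogen, and N9 sits between C3 and the terminal nitrogen N5. In `CC[CH:6]=[C:1](C)C` C1 bears two methyl groups, and C6 bears an ethyl group and one hydrogen. The product is `CC[C@H:6]1[N:5]=[N:9][C@H:3](C(C)=O)[C:1]1(C)C`.

As drawn, from left to right, this step is a 1,3-dipolar cycloaddition of a diazo compound to an alkene.

C3-C1 forms. N5-C6 forms. C3-N9 drops to a single bond, and so does C1-C6. The product ring holds five atoms: C1, C3, N9, N5 and C6.

Now I ask how hard this should be. From the structures one would expect the acetyl group to pull electron density out of the dipole. The forecaster reasoned that this would make C3 a poorer nucleophile. It judged an alkene with only alkyl groups a weak acceptor. The forecaster thought the electronic match would be mediocre. The two methyl groups on C1 should press on C3 and its acetyl group. The forecaster reasoned that the new fully substituted carbon in the ring would add to the cost.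

And the energy of the whole step? The forecaster reasoned that trading two pi bonds for two sigma bonds and gaining an azo linkage should release a great deal of energy. It thought the lost conjugation of the carbonyl and the new quaternary centre would trim that gain.

I need a convention before any energy: here the level is ωB97M-V/def2-TZVP//B3LYP-D3(BJ)/def2-SVP in the gas phase, energies are told in electronic energy and a barrier is measured from the separated molecules, save where something else is named. The calculation finds a barrier of 21.5 kcal/mol above the separated molecules, in electronic energy at ωB97M-V/def2-TZVP//B3LYP-D3(BJ)/def2-SVP in the gas phase. The blind forecast of 22.0 kcal/mol for the barrier in electronic energy above the separated molecules at ωB97M-V/def2-TZVP//B3LYP-D3(BJ)/def2-SVP in the gas phase turned out 0.5 kcal/mol too high, which counts as a hit.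

Next I move the zero. The complex gives the second count, with a barrier of 27.7 kcal/mol above the complex of the two partners, in electronic energy at ωB97M-V/def2-TZVP//B3LYP-D3(BJ)/def2-SVP in the gas phase.

I go to the geometry's own method for the gap between the two zeros. Counted from the complex of the two partners the barrier in electronic energy at B3LYP-D3(BJ)/def2-SVP in the gas phase is 8.3 kcal/mol higher than counted from the separated molecules. The depth of the complex is no sharp number here: in a double-zeta basis close partners borrow each other's basis functions, and that lowers both the complex and the transition state by a few kcal/mol against the separated molecules.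

Now I keep the structures and change the method. One set of structures, the saddle point and the minima on both sides as optimised at B3LYP-D3(BJ)/def2-SVP, gives a barrier in electronic energy above the separated molecules in the gas phase of 16.9 kcal/mol at B3LYP-D3(BJ)/def2-SVP, 20.0 kcal/mol at M06-2X/6-311+G(d,p), 23.4 kcal/mol at M06-2X/def2-TZVP, 23.9 kcal/mol at ωB97X-D/def2-TZVP and 21.5 kcal/mol at ωB97M-V/def2-TZVP.

I take the shifts one by one. Set against B3LYP-D3(BJ)/def2-SVP, M06-2X/6-311+G(d,p)//B3LYP-D3(BJ)/def2-SVP raises the barrier, counted from the separated molecules, by 3.1 kcal/mol; both barriers are in electronic energy in the gas phase. Next, set against B3LYP-D3(BJ)/def2-SVP, M06-2X/def2-TZVP//B3LYP-D3(BJ)/def2-SVP raises the barrier, counted from the separated molecules, by 6.5 kcal/mol; both barriers are in electronic energy in the gas phase. Then, set against B3LYP-D3(BJ)/def2-SVP, ωB97X-D/def2-TZVP//B3LYP-D3(BJ)/def2-SVP raises the barrier, counted from the separated molecules, by 7.0 kcal/mol; both barriers are in electronic energy in the gas phase.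

Continuum media come last. Here, going from the gas phase to a conductor-like polarizable continuum model of acetonitrile at B3LYP-D3(BJ)/def2-SVP, in electronic energy, raises the barrier, counted from the separated molecules, by 1.5 kcal/mol. Also, going from the gas phase to the SMD (solvation model based on density) continuum model of acetonitrile at B3LYP-D3(BJ)/def2-SVP, in electronic energy, raises the barrier, counted from the separated molecules, by 1.4 kcal/mol. Then, going from the gas phase to a conductor-like polarizable continuum model of toluene at B3LYP-D3(BJ)/def2-SVP, in electronic energy, moves the barrier, counted from the separated molecules, by 0.8 kcal/mol: the two values count as about the same. Finally, going from the gas phase to the SMD (solvation model based on density) continuum model of toluene at B3LYP-D3(BJ)/def2-SVP, in electronic energy, raises the barrier, counted from the separated molecules, by 1.3 kcal/mol.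

I follow the step to its end. The step has a reaction energy that comes to -31.5 kcal/mol between the separate, relaxed molecules of the two sides, in electronic energy at ωB97M-V/def2-TZVP//B3LYP-D3(BJ)/def2-SVP in the gas phase. The blind forecast of -30.0 kcal/mol for the reaction energy in electronic energy between the separate, relaxed molecules of the two sides at ωB97M-V/def2-TZVP//B3LYP-D3(BJ)/def2-SVP in the gas phase turned out 1.5 kcal/mol too high, which counts as a hit. The path has a reaction energy that comes to -24.5 kcal/mol between the minima at the two ends of the path, in electronic energy at ωB97M-V/def2-TZVP//B3LYP-D3(BJ)/def2-SVP in the gas phase.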